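In `O=C1CC[N+:5](=[CH2:9])[N-:8]1.C/[CH:1]=[CH:7]/C>>C[C@@H:1]1[CH2:9][N:5]2CCC(=O)[N:8]2[C@H:7]1C` two bonds have to be made, C9-C1 and N8-C7. Nothing has to break outright: C9-N5 drops to a single bond, and C1-C7 drops to a single bond.

The left-hand molecule is a five-membered ring with a carbonyl group in it. Its two ring nitrogens are bonded to each other: N5 carries the plus charge and the methylene end C9, while N8 carries the minus charge and is bonded to the carbonyl carbon. The partner is a plain trans alkene, with one methyl group on C1 and one on C7. On the right both charges are gone, and the product has two five-membered rings that share a nitrogen-nitrogen bond.

As drawn, from left to right, this step is a 1,3-dipolar cycloaddition of an azomethine imine to an alkene.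

When I read a barrier in a paper, I want to know how much of the number belongs to the level behind it. The saddle point and the minima on both sides were optimised at B3LYP-D3(BJ)/def2-SVP, and every other level here is a single point on those same geometries. How high is the barrier on these structures? In which direction does each other level shift it, and by how much? The level is B3LYP-D3(BJ)/def2-SVP in the gas phase, the energies are given in electronic energy and a barrier is counted from the separated molecules, unless something else is named.

Take the levels one functional at a time, and within a functional one basis set after the other. Set against B3LYP-D3(BJ)/def2-SVP, M06-2X/6-311+G(d,p)//B3LYP-D3(BJ)/def2-SVP raises the barrier, counted from the separated molecules, by 3.4 kcal/mol; both barriers are in electronic energy in the gas phase. The next level in line swaps the basis set. Set against B3LYP-D3(BJ)/def2-SVP, M06-2X/def2-TZVP//B3LYP-D3(BJ)/def2-SVP raises the barrier, counted from the separated molecules, by 6.2 kcal/mol; both barriers are in electronic energy in the gas phase. The remaining level brings in another functional. Set against B3LYP-D3(BJ)/def2-SVP, ωB97X-D/def2-SVP//B3LYP-D3(BJ)/def2-SVP raises the barrier, counted from the separated molecules, by 1.9 kcal/mol; both barriers are in electronic energy in the gas phase.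

Now the barriers themselves, in the same order. Level after level on the same structures (the saddle point and the minima on both sides, from B3LYP-D3(BJ)/def2-SVP), the barrier in electronic energy above the separated molecules in the gas phase reads 6.0 kcal/mol at B3LYP-D3(BJ)/def2-SVP, 9.4 kcal/mol at M06-2X/6-311+G(d,p), 12.2 kcal/mol at M06-2X/def2-TZVP and 7.9 kcal/mol at ωB97X-D/def2-SVP.

The other end of the path is the product. What does each level give for the whole reaction, from the two molecules on the left to the bicyclic product on the right? The level of the geometries has a reaction energy that comes to -43.8 kcal/mol in electronic energy between the separate, relaxed molecules of the two sides at B3LYP-D3(BJ)/def2-SVP in the gas phase. The single points on the same minima give a reaction energy that comes to -46.1 kcal/mol in electronic energy between the separate, relaxed molecules of the two sides at M06-2X/6-311+G(d,p)//B3LYP-D3(BJ)/def2-SVP in the gas phase and a reaction energy that comes to -43.0 kcal/mol in electronic energy between the separate, relaxed molecules of the two sides at M06-2X/def2-TZVP//B3LYP-D3(BJ)/def2-SVP in the gas phase. The remaining single point gives a reaction energy that comes to -53.0 kcal/mol in electronic energy between the separate, relaxed molecules of the two sides at ωB97X-D/def2-SVP//B3LYP-D3(BJ)/def2-SVP in the gas phase.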